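The bonds to be made in `[CH:3]#[N+:7][CH2-:9].Fc1cccc([C:5]#[CH:1])c1>>Fc1cccc([C:5]2=[CH:1][CH2:9][N:7]=[CH:3]2)c1` are C3-C5 and C9-C1, and no bond is drawn as broken outright. The step drawn here, read from left to right, is a 1,3-dipolar cycloaddition of a nitrile ylide to an alkyne. The nitrile ylide `[CH:3]#[N+:7][CH2-:9]` is a chain of three heavy atoms: C3 is a terminal carbon bearing one hydrogen and triple-bonded to N7, N7 carries the formal positive charge, and C9 is a methylene carbon carrying the formal negative charge. The alkyne `[CH:1]#[C:5]c1cccc(F)c1` is terminal: C1 bears one hydrogen, and C5 bears a benzene ring with a fluorine meta to the alkyne carbon. The two ends of the ylide meet the two alkyne carbons, C3 at the aryl-bearing C5 and C9 at the hydrogen-bearing C1. C5-C1 drops to a double bond. The carbon-nitrogen triple bond of the ylide appears as a double bond. The product `Fc1cccc([C:5]2=[CH:1][CH2:9][N:7]=[CH:3]2)c1` holds a new five-membered ring of C5, C1, C9, N7 and C3 with no formal charges, and in it C5 bears the aryl group, C3 and C1 one hydrogen each, and C9 two hydrogens. Geometries from B3LYP-D3(BJ)/def2-SVP; on them electronic energies in the gas phase, barriers from the separated molecules. This step's barrier is 9.3 kcal/mol at M06-2X/def2-TZVP and 8.8 kcal/mol at ωB97M-V/def2-TZVP: it moves by -0.5 kcal/mol. The 143 steps of its class computed alike show -0.4 kcal/mol in the median for that change, eight of ten between -0.7 kcal/mol and 0.0 kcal/mol: this step lies inside that span. A small median move, -0.4 kcal/mol: the allowance is what to mind; what carries over to a next step computed alike is the barrier at M06-2X/def2-TZVP plus the class's median, with an allowance of 0.4 kcal/mol, as an estimate of the barrier at ωB97M-V/def2-TZVP: eight of ten or more of the counted steps lay inside. With nothing added this step's barriers at M06-2X/def2-TZVP and at ωB97M-V/def2-TZVP lie 0.5 kcal/mol apart; the sum with the median, 8.9 kcal/mol, is 0.1 kcal/mol off, within the allowance. This step belongs to the 143 steps counted.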